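I start with what is drawn. The reactant is `[H]/[N:8]=[C:4](/N)C[C:1](=O)[O:2]N`. C1 is a carbonyl carbon. It carries its own doubly bonded oxygen, a methylene group, and O2. O2 in turn carries an amino group. On the other side of that methylene sits C4. C4 is doubly bonded to N8, which bears one hydrogen, and C4 also holds an amino group.

Now the product, `N[O:2][NH:8][C@@:4]1(N)C[C:1]1=O`. C1 and C4 are joined, so with the methylene between them a three-membered carbon ring has closed. C1 keeps its carbonyl oxygen. O2 has left C1 and now sits on N8, still with its amino group.

I list the changes. C1-C4 forms. O2-N8 forms. C1-O2 breaks. C4-N8 drops to a single bond. I check the loop: C1 to O2, O2 to N8, N8 to C4, C4 back to C1. At the saddle point the reacting atoms form a ring of four atoms. Good, I commit to that.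

The geometries of the saddle point and of the minima on both sides were optimised at B3LYP-D3(BJ)/def2-SVP. Every other level is a single point on those structures.

What is open? How high is the climb at the geometry's own level? What does each other level make of it? How many kilocalories does the number move when the level changes? And what does the dispersion term do?

I need a convention before any energy: energies are given in electronic energy at B3LYP-D3(BJ)/def2-SVP in the gas phase, unless something else is named, and a barrier is counted from the minimum at the reactant end of the path.

The barriers come next. In the calculation, keeping the structures of the saddle point and of the minima on both sides as B3LYP-D3(BJ)/def2-SVP gave them, the barrier in electronic energy above the minimum at the reactant end of the path in the gas phase is 119.2 kcal/mol at B3LYP-D3(BJ)/def2-SVP, 119.1 kcal/mol at B3LYP/def2-SVP, 129.0 kcal/mol at M06-2X/def2-TZVP and 125.8 kcal/mol at ωB97M-V/def2-TZVP.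

Then the reaction energies, one level after another. At the geometry's own level I find a reaction energy in electronic energy between the minima at the two ends of the path at B3LYP-D3(BJ)/def2-SVP in the gas phase that comes to 90.8 kcal/mol. With the dispersion term left off there is a reaction energy in electronic energy between the minima at the two ends of the path at B3LYP/def2-SVP//B3LYP-D3(BJ)/def2-SVP in the gas phase that comes to 90.1 kcal/mol. The next level has a reaction energy in electronic energy between the minima at the two ends of the path at M06-2X/def2-TZVP//B3LYP-D3(BJ)/def2-SVP in the gas phase that comes to 90.6 kcal/mol. The remaining one yields a reaction energy in electronic energy between the minima at the two ends of the path at ωB97M-V/def2-TZVP//B3LYP-D3(BJ)/def2-SVP in the gas phase that comes to 90.8 kcal/mol.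

Now the shifts, in the same order. For the dispersion term, at B3LYP-D3(BJ)/def2-SVP, in electronic energy, the D3(BJ) dispersion term moves the barrier, counted from the minimum at the reactant end of the path, by 0.1 kcal/mol, which counts as about the same. Moving on, in electronic energy in the gas phase, the change from B3LYP-D3(BJ)/def2-SVP to M06-2X/def2-TZVP//B3LYP-D3(BJ)/def2-SVP raises the barrier, counted from the minimum at the reactant end of the path, by 9.8 kcal/mol. Finally, in electronic energy in the gas phase, the change from B3LYP-D3(BJ)/def2-SVP to ωB97M-V/def2-TZVP//B3LYP-D3(BJ)/def2-SVP raises the barrier, counted from the minimum at the reactant end of the path, by 6.6 kcal/mol.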